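`O[CH:6]1[O:5][CH2:2][CH2:7]1`

C6-C7 and C2-O5 are the two bonds that have to break in this reaction: `O[CH:6]1[O:5][CH2:2][CH2:7]1>>O[CH:6]=[O:5].[CH2:2]=[CH2:7]`. What changes in this step is this: a carbon-carbon bond breaks, a carbon-oxygen bond breaks, a carbon-carbon single bond becomes a double bond and a carbon-oxygen single bond becomes a double bond; the class of this step holds steps that start from one molecule, taken from two public data sets and computed anew, that share one pattern of such changes with it. Of a structure only the changing bonds, and which of them have an atom in common, decide on membership; 9 non-hydrogen atoms is the largest member's size. What are you looking at on the left? The reactant is a saturated ring of four members, one oxygen and three carbons: O5 links C6 to C2, and C2 links through C7 back to C6. What does each ring atom carry? C6 bears a hydroxyl group and one hydrogen, C2 and C7 are methylene carbons with two hydrogens each, and O5 carries nothing beyond its two ring bonds. Where do the two breaking bonds lie? They share no atom, and you can see that C2-C7 and C6-O5 share none either. What comes out on the right? You get two separate molecules. C2-C7 rises to a double bond, and that gives ethylene. C6-O5 rises to a double bond, and that gives formic acid, whose C6 now bears the carbonyl oxygen O5, the hydroxyl group and a hydrogen. And at the saddle point? There C6, O5, C2 and C7 form a ring of four atoms. Gas phase, electronic energies, barriers from the minimum at the reactant end of the path; the geometries come from B3LYP-D3(BJ)/def2-SVP. This step's barrier reads 51.5 kcal/mol at B3LYP/def2-SVP and 51.2 kcal/mol at B3LYP-D3(BJ)/def2-SVP, a move by -0.3 kcal/mol. Of its class 99 steps are computed alike: for them that move has a median of -0.5 kcal/mol, and eight of ten lie between -0.8 kcal/mol and -0.2 kcal/mol: this step lies inside that span. For a next step computed alike expect the barrier at B3LYP-D3(BJ)/def2-SVP within 0.3 kcal/mol of its barrier at B3LYP/def2-SVP plus the class's median: in the class itself that held for eight of ten or more of the steps. For this step the sum of 51.5 kcal/mol and the median is 51.0 kcal/mol; the barrier at B3LYP-D3(BJ)/def2-SVP is 51.2 kcal/mol, 0.2 kcal/mol away, within the allowance; without the median the distance is 0.3 kcal/mol. The 99 steps counted include this step.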